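In `CC(=O)[CH:8]=[N+:3]=[N-:7].CCC[C:1](C)=[CH2:9]>>CCC[C@@:1]1(C)[C@H:8](C(C)=O)[N:3]=[N:7][CH2:9]1`, C8 of the diazo compound carries a hydrogen and an acetyl group and is bonded to N3, which in turn is bonded to the terminal nitrogen N7. C1 of the alkene carries a methyl group and a propyl group, and C9, its other end, is a methylene end. The drawn product joins C8 to C1 and N7 to C9, so a ring of five atoms closes. C8-C1 forms, N7-C9 forms, C8-N3 drops to a single bond and C1-C9 drops to a single bond. The step drawn here, read from left to right, is a 1,3-dipolar cycloaddition of a diazo compound to an alkene. At the transition state, the carbonyl group on C8 is s-trans.

How high is the saddle point of this step? Which kind of energy does that height refer to, and from which starting point is it counted?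

What follows is electronic energy at ωB97M-V/def2-TZVP on geometries from B3LYP-D3(BJ)/def2-SVP in the gas phase, with each barrier counted from the separated molecules, wherever nothing else is named. The saddle point then presents a 21.7 kcal/mol barrier above the separated molecules, in electronic energy at ωB97M-V/def2-TZVP//B3LYP-D3(BJ)/def2-SVP in the gas phase. Zero-point energy enters next, and the step faces a 23.1 kcal/mol barrier above the separated molecules, in electronic energy with zero-point energy at ωB97M-V/def2-TZVP//B3LYP-D3(BJ)/def2-SVP in the gas phase. Enthalpy comes next, with a 22.4 kcal/mol barrier above the separated molecules, in enthalpy at ωB97M-V/def2-TZVP//B3LYP-D3(BJ)/def2-SVP in the gas phase. The harmonic free energy brings a 36.3 kcal/mol barrier above the separated molecules, in free energy (harmonic, 1 atm) at ωB97M-V/def2-TZVP//B3LYP-D3(BJ)/def2-SVP in the gas phase.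

The treatment of low modes after Grimme gives each vibration an entropy between that of a harmonic oscillator and that of a free rotor, closer to the rotor the softer the vibration, while zero-point energy and enthalpy stay harmonic. That treatment gives a 36.7 kcal/mol barrier above the separated molecules, in free energy (low modes after Grimme, 1 atm) at ωB97M-V/def2-TZVP//B3LYP-D3(BJ)/def2-SVP in the gas phase. The standard state is the next choice, and the harmonic treatment then gives a 34.4 kcal/mol barrier above the separated molecules, in free energy (harmonic, 1 M) at ωB97M-V/def2-TZVP//B3LYP-D3(BJ)/def2-SVP in the gas phase. The treatment after Grimme, on the same standard state, gives a 34.8 kcal/mol barrier above the separated molecules, in free energy (low modes after Grimme, 1 M) at ωB97M-V/def2-TZVP//B3LYP-D3(BJ)/def2-SVP in the gas phase.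

The count can also start elsewhere, because the two partners form a complex on the way to the saddle point. Counted from that complex, the step has a 27.1 kcal/mol barrier above the complex of the two partners, in electronic energy at ωB97M-V/def2-TZVP//B3LYP-D3(BJ)/def2-SVP in the gas phase. The same starting point gives a 29.4 kcal/mol barrier above the complex of the two partners, in free energy (low modes after Grimme, 1 atm) at ωB97M-V/def2-TZVP//B3LYP-D3(BJ)/def2-SVP in the gas phase.

How far apart do the two starting points lie? Counted from the complex of the two partners the barrier in electronic energy at B3LYP-D3(BJ)/def2-SVP in the gas phase is 6.9 kcal/mol higher than counted from the separated molecules. Keep basis-set superposition in mind: with a double-zeta basis, partners that sit close use each other's basis functions, so the complex and the saddle point both come out a few kcal/mol too low relative to the separated molecules.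

Where does the step lead? The step shows a -16.9 kcal/mol reaction energy between the minima at the two ends of the path, in electronic energy at B3LYP-D3(BJ)/def2-SVP in the gas phase. The step also shows a -24.7 kcal/mol reaction energy between the minima at the two ends of the path, in electronic energy at ωB97M-V/def2-TZVP//B3LYP-D3(BJ)/def2-SVP in the gas phase.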